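Let us put the step on the board: `[C@H](C(=O)O)(C)[N:7](Cc1c(C)n(nc1C)Cc1c(cccc1)Cl)C.C[CH2:9][Br:5]>>Cc1nn(Cc2ccccc2Cl)c(C)c1C[N@+:7](C)([C@H](C)C(=O)O)[CH2:9]C.[Br-:5]`. Two bonds concern us: N7-C9 forms and C9-Br5 breaks. In the reactant N7 carries three carbons, and in the product it carries four and a formal positive charge, with Br5 standing apart as bromide. The change drawn is an SN2 attack on an alkyl halide by a tertiary amine.

We have one saddle point in front of us, and we want to say how high it lies. How high, though, and in which kind of energy? And from where do we count, with two partners on the board, the substrate and the bromoethane?

We agree on a convention: barriers count from the separated molecules, in gas-phase electronic energy, except where stated. The energies and coordinates were computed with the neural network potential OrbMol v2.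

On those terms the calculation gives the step a barrier of 25.5 kcal/mol in electronic energy above the separate molecules. One starting conformer stands behind the barrier.

Now we leave bare electronic energy for free energy, and the low modes need a word. Treating them after Grimme means that each vibration's entropy lies between that of a harmonic oscillator and that of a free rotor, the softer the vibration the closer to the rotor, while zero-point energy and enthalpy stay harmonic. Free energy (low modes treated after Grimme, at 298 K and 1 atm) in place of electronic energy lifts the barrier counted from the isolated molecules by 15.8 kcal/mol. The step then carries a barrier of 41.3 kcal/mol in free energy above the separated molecules.

Next we turn to the zero. Up to here the substrate and the bromoethane stand apart on the board, and the other choice is to take the two of them lying in contact. The electronic barrier is 7.2 kcal/mol higher from the complex of both partners than from the isolated molecules. Written that way, this step has a barrier of 32.7 kcal/mol in electronic energy above the complex of both partners. Back in free energy, the same choice gives a barrier of 35.4 kcal/mol in free energy above the complex of both partners. The potential was built to copy ωB97M-V in def2-TZVPD.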